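In `CC(=O)[c:3]1nc[cH:8][n:7][n:2]1.c1ccc(C[C:5]#[CH:9])nc1>>CC(=O)[c:3]1nc[cH:8][c:5](Cc2ccccn2)[cH:9]1.[N:7]#[N:2]` the bonds to be made are C3-C9 and C8-C5, and the bonds to be broken are C3-N2 and N7-C8.

As drawn, from left to right, this step is a Diels-Alder reaction of a triazine or pyridazine with an alkyne in which dinitrogen leaves in the same kinetic step. From the saddle point the path followed at this level leads down to the aromatic ring and dinitrogen and passes the bicyclic adduct's geometry without stopping at a minimum.

What are the two molecules? The triazine `CC(=O)[c:3]1nc[cH:8][n:7][n:2]1` has a six-membered ring of three nitrogen and three carbon atoms. N2 and N7 are neighbours in that ring, and its remaining nitrogen stands between C3 and an unlabelled ring carbon. The alkyne `C#CCc1ccccn1` has a terminal triple bond joined through a methylene group to a pyridine ring, at the ring carbon next to that ring's nitrogen.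

What sits at the reacting atoms? C3 bears an acetyl group and lies between two ring nitrogens, N2 and the unlabelled one. C8 bears a hydrogen and is bonded to N7. In the alkyne, C9 is the terminal carbon with its hydrogen, and C5 carries the methylene group.

What is new in the product? N2 and N7 leave the ring as dinitrogen, with a triple bond between them. The C9-C5 triple bond of the alkyne becomes a bond of a new six-membered ring, a pyridine whose one nitrogen is the unlabelled atom of the triazine. In that ring C3 is bonded to C9, and C8 to C5.

In this class two molecules meet at the saddle point; level, geometries and harmonic frequencies: B3LYP-D3(BJ)/def2-SVP, gas phase; both barriers count from the separated molecules. A barrier with zero-point energy is the electronic barrier plus the change in the energy that vibrations retain at absolute zero. The electronic barrier of this step, 15.8 kcal/mol, becomes 16.6 kcal/mol with zero-point energy: the correction amounts to +0.8 kcal/mol. Counted over 296 of the class's steps, the correction has a median of +0.8 kcal/mol; the middle four fifths reach from +0.5 kcal/mol to +1.1 kcal/mol; the step told here lies inside that range. With 0.8 kcal/mol added, the electronic barrier met the barrier with zero-point energy within 0.3 kcal/mol in at least four of five counted steps; the same serves for a further step of the class. On this step the rule predicts 16.6 kcal/mol, the calculation finds 16.6 kcal/mol, 0.0 kcal/mol away, inside the margin.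

How often such an estimate holds was counted on some computed cases of the class; for further cases it may hold less often.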